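`C[c:9]1[n:8][c:4](C)[n:5](C)[c:2]1N`

Before trusting any barrier, ask what the step demands. One bond forms, C4-C9, and one bond breaks, N5-C4. The starting molecule `C[c:9]1[n:8][c:4](C)[n:5](C)[c:2]1N` is a five-membered ring built from C2, N5, C4, N8 and C9, with methyl groups on C9, C4 and N5 and an amino group on C2. In the product `C[C:9]1(/[C:2](N)=[N:5]/C)[N:8]=[C:4]1C` the atoms C9, N8 and C4 make a three-membered ring, while C2 and N5 hang outside it as a side chain on C9. C9 now carries four single bonds as drawn: to its methyl group, to C2, to N8 and to C4. N5 keeps its methyl group and is drawn with a double bond to C2; N8 is drawn with a double bond to C4.

The saddle point and the minima on both sides of it were optimised at B3LYP-D3(BJ)/def2-SVP in the gas phase; every other level named below is a single point on those structures. That leaves several things open. How high is the barrier of this ring contraction? How far does the number depend on the level that is asked? What part of it belongs to the dispersion term?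

An energy means nothing until its convention is fixed: what follows is electronic energy at B3LYP-D3(BJ)/def2-SVP in the gas phase wherever nothing else is named, with each barrier counted from the minimum at the reactant end of the path.

Take the dispersion term at the start of the enquiry, keeping the basis set. The calculation finds that at B3LYP-D3(BJ)/def2-SVP, in electronic energy, the D3(BJ) dispersion term moves the barrier, counted from the minimum at the reactant end of the path, by 0.3 kcal/mol, which counts as about the same.

Next comes the change of both functional and basis set. Here going from B3LYP-D3(BJ)/def2-SVP to ωB97M-V/def2-TZVP//B3LYP-D3(BJ)/def2-SVP, in electronic energy in the gas phase, lowers the barrier, counted from the minimum at the reactant end of the path, by 3.8 kcal/mol.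

With the shifts known, what are the barriers themselves? In the same order of levels, keeping the structures of the saddle point and of the minima on both sides as B3LYP-D3(BJ)/def2-SVP gave them, the barrier in electronic energy above the minimum at the reactant end of the path in the gas phase is 94.8 kcal/mol at B3LYP-D3(BJ)/def2-SVP, 94.6 kcal/mol at B3LYP/def2-SVP and 91.0 kcal/mol at ωB97M-V/def2-TZVP.

One question remains: where does the product minimum lie relative to the reactant minimum? The geometry's own level yields a reaction energy in electronic energy between the minima at the two ends of the path at B3LYP-D3(BJ)/def2-SVP in the gas phase that comes to 49.4 kcal/mol. Leaving the dispersion term out, one obtains a reaction energy in electronic energy between the minima at the two ends of the path at B3LYP/def2-SVP//B3LYP-D3(BJ)/def2-SVP in the gas phase that comes to 49.1 kcal/mol. The third level returns a reaction energy in electronic energy between the minima at the two ends of the path at ωB97M-V/def2-TZVP//B3LYP-D3(BJ)/def2-SVP in the gas phase that comes to 45.4 kcal/mol.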